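In `c1cc([C:9]2=[CH:2][C@@H:7]([SiH3:3])[CH:6]=[CH:4]2)ccn1>>c1cc([C:9]2=[CH:4][C@H:6]([SiH3:3])[CH:7]=[CH:2]2)ccn1`, Si3-C6 has to form and Si3-C7 has to break. Both bonds end at one silicon atom, the centre of a silyl group, and their carbon ends, C6 and C7, are neighbours in a ring of five carbons: C9, C2, C7, C6 and C4, in that order around the ring. In the reactant, C7 is the one saturated ring carbon, with the silyl group and one hydrogen on it, and the ring holds two double bonds, C9-C2 and C6-C4. C2, C6 and C4 carry one hydrogen each, and C9 carries a pyridine ring, joined through the carbon opposite the nitrogen. C7 has two ring neighbours, C2 and C6, and the step takes the silyl group to C6. In the product, C6 is the saturated ring carbon, with the silyl group and one hydrogen, and C7 keeps one hydrogen alone. The double bonds of the ring change places: C7-C2 rises to a double bond, C4-C9 rises to a double bond, C6-C4 drops to a single bond and C9-C2 drops to a single bond. The same five carbons stand in the same order on both sides, so the ring stays whole and the pyridine ring stays on C9. Read side by side, the two drawn structures share one constitution: a silyl group on a saturated ring carbon, two bonds away from C9. They differ in the configuration at that carbon alone, so reactant and product are mirror images of each other. How high does the path stand between these two mirror images?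

No structure was relaxed in a solvent: each number there rests on single points at the gas-phase geometries and is set against the gas phase; energies are electronic, at B3LYP-D3(BJ)/def2-SVP, the barrier counted from the minimum at the reactant end of the path; 0.5 kcal/mol or less counts as about the same. For the passage of Si3 from C7 to C6, the calculation gives a barrier of 14.2 kcal/mol in the gas phase. For acetonitrile, the conductor-like model lowers the barrier by 0.4 kcal/mol; SMD lowers it by 0.3 kcal/mol: both count as about the same as in the gas phase. For toluene, the conductor-like model lowers the barrier by 0.2 kcal/mol; SMD lowers it by 0.1 kcal/mol: both count as about the same as in the gas phase. In the conductor-like model the barrier comes out about the same in acetonitrile and in toluene: 0.2 kcal/mol apart. Charges are IAO charges. The labelled atoms are the silicon atom Si3 and the ring carbons C2, C4, C6, C7 and C9, and the bonds that change at them are Si3-C6, Si3-C7, C7-C2, C4-C9, C6-C4 and C9-C2. At the transition state the labelled atoms bear about as much charge, signs aside, as at the reactant end of the path. Take 100 steps computed alike whose labelled atoms bear about as much charge, signs aside, at the transition state: acetonitrile in the conductor-like model lowers the barrier in 48 of them, leaves it about the same in 35 and raises it in 17; this step is among the 35 with about the same barrier; in SMD acetonitrile leaves this step's barrier about the same.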